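Look at this step the way the forecaster did, with only the structures in front of you: `C/[N+:6]([CH2-:8])=[CH:4]/[C:3](C)=O.C[C:9]#[C:7]c1ccco1>>C[N:6]1[CH2:8][C:9](C)=[C:7](c2ccco2)[C@H:4]1[C:3](C)=O`. What caught its eye first? The forecaster thought that C4 and C8 should behave as two distinct ends. As drawn, from left to right, this step is a 1,3-dipolar cycloaddition of an azomethine ylide to an alkyne. Partner A is `[CH2-:8]/[N+:6](C)=[CH:4]\[C:3](C)=O`, which bears C3, C4, N6 and C8, and partner B is `C[C:9]#[C:7]c1ccco1`, which bears C7 and C9.

Read the drawing with me. N6 carries the positive formal charge and a methyl group, C8 carries the negative formal charge, and C4 is joined to N6 by a double bond. C4 bears the acetyl group, and C8 is a bare methylene end. On partner B, C7 bears the furyl ring and C9 bears a methyl group, with a triple bond between them. Now count what must change: C4-C7 and C8-C9 must form as new bonds. The drawn product holds a five-membered ring.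

So which end should attack? The forecaster reasoned that the acetyl group would spread negative charge and leave C4 the less nucleophilic end. It reasoned that C8 should be the more nucleophilic end and should lead the attack. Attack of C8 at C9 would place developing charge on C7, and the forecaster reasoned that the furyl ring could spread it there. Attack of C8 at C7 would put that charge on the carbon with the methyl group, and that carbon should get no such help. The forecaster expected C8-C9 to be considerably more advanced than C4-C7 at the transition state, with C4-C7 noticeably longer. It guessed a length for each of the two.

And the barrier? The forecaster reasoned that partner A should be stabilised by its acetyl group, and it argued that partner B would have no electron-withdrawing group on its triple bond. The forecaster concluded that this pairing should be less favourable than one with an electron-poor partner. It guessed one figure for the barrier from that pairing. Where on the path should the transition state lie? The forecaster judged that both forming bonds would stay long with the ring still open. It concluded that the transition state would be early.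

Now leave the forecast and open the calculation. How many stages does the path have? The path runs in one stage. Take the two new bonds one at a time, beginning at the saddle point. The optimised structure has C4-C7 measuring 2.63 Å at the transition state. The forecast of 2.55 Å for C4-C7 came out 0.08 Å too short, which counts as a hit. Turn to the other new bond, and you find C8-C9 measuring 2.24 Å. The forecast of 2.25 Å for C8-C9 came out 0.01 Å too long, which counts as a hit. For comparison, go to the other end of the path, which has C4-C7 measuring 1.54 Å at the product end of the path and C8-C9 measuring 1.52 Å.

A word on terms: by bond order is meant the Wiberg bond order in the IAO basis, by charge the IAO charge, at B3LYP-D3(BJ)/def2-SVP. How far have these bonds come? In the calculation, the bond order of C8-C9 at the transition state, 0.30, is larger than that of C4-C7, 0.15. Look next at the bonds beside them, where the saddle point has a C7-C9 bond order of 2.42 at the transition state, a C4-C3 bond order of 1.17 and a C8-N6 bond order of 1.37. As for the sequence, along the path C8-C9 changes before C4-C7. C4-C7 has made 16% of its change in bond order at the transition state, and C8-C9 has made 30% of its change in bond order. The two forming bonds have made 23% of their change in bond order on average, and the same structure carries a synchronicity of 0.69 at the transition state. The blind forecast that the transition state would be early holds: the transition state is early.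

What passes between the two molecules on the way there? Partner A has given up 0.10 e of charge at the transition state, and partner B has taken up 0.10 e of charge at the transition state. What do the orbitals of the separate partners look like? Partner A has the HOMO of partner A at -5.2 eV at B3LYP-D3(BJ)/def2-SVP and the LUMO of partner A at -1.3 eV at B3LYP-D3(BJ)/def2-SVP. Partner B has the HOMO of partner B at -5.9 eV at B3LYP-D3(BJ)/def2-SVP and the LUMO of partner B at -0.6 eV at B3LYP-D3(BJ)/def2-SVP. Pair them across, and the gap from the HOMO of partner A to the LUMO of partner B at B3LYP-D3(BJ)/def2-SVP, 4.6 eV, and the gap from the HOMO of partner B to the LUMO of partner A at B3LYP-D3(BJ)/def2-SVP, 4.6 eV, are about the same.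

That leaves the energies. Here the level is ωB97X-D/def2-TZVP//B3LYP-D3(BJ)/def2-SVP in the gas phase, energies are told in electronic energy and a barrier is measured from the separated molecules, save where something else is named. The whole step comes with a reaction energy of -70.9 kcal/mol between the separate, relaxed molecules of the two sides, in electronic energy at ωB97X-D/def2-TZVP//B3LYP-D3(BJ)/def2-SVP in the gas phase. How high is the climb to the saddle point? On the geometries optimised at B3LYP-D3(BJ)/def2-SVP, the saddle point's and those of the minima on both sides, the barrier in electronic energy above the separated molecules in the gas phase comes to 11.6 kcal/mol at B3LYP/6-31G(d), 4.8 kcal/mol at B3LYP-D3(BJ)/def2-TZVP and 7.3 kcal/mol at ωB97X-D/def2-TZVP. The blind forecast of 14.0 kcal/mol for the barrier in electronic energy above the separated molecules at ωB97X-D/def2-TZVP//B3LYP-D3(BJ)/def2-SVP in the gas phase came out 6.7 kcal/mol too high.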